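The forecaster thought at the sight of the two structures that the carbonyl carbon would decide the matter. The step as drawn is `[BH3-:8][NH3+:4].Fc1cc(F)cc([C:1](C(F)F)=[O:5])c1>>[BH2:8][NH2:4].Fc1cc(F)cc([C@H:1](C(F)F)[OH:5])c1`. As drawn, from left to right, this step is a transfer of two hydrogens from an amine borane to a carbonyl group. Partner A is `[BH3-:8][NH3+:4]`, which bears N4, H4, B8 and H8, and partner B is `[O:5]=[C:1](c1cc(F)cc(F)c1)C(F)F`, which bears C1 and O5. In the drawing, B8 and N4 are bonded to each other, B8 carries H8 and N4 carries H4. C1 carries O5, a difluoromethyl group and an aryl ring with two fluorine atoms on it. Reading across the arrow, H8-C1 and H4-O5 form, H4-N4 and B8-H8 break, and C1-O5 drops to a single bond.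

The forecaster reasoned that the difluoromethyl group and the two ring fluorines would pull electron density away from C1. It thought that C1 would then be markedly more electrophilic than the carbonyl carbon of an ordinary aryl alkyl ketone. Hydride attack should therefore set in early, with the boron-hydrogen bond stretching less before charge began to flow into the carbonyl group. The forecaster argued that the barrier should sit below that of an unactivated ketone for the same reason. It reasoned that the oxygen would also be a weaker base. Transfer of the proton from nitrogen was expected to trail the hydride and to add little stabilisation until the hydride was largely delivered. The forecaster pictured a saddle point with the boron-hydrogen bond clearly stretched and the nitrogen-hydrogen bond stretched by a smaller margin, and it guessed a length for each. The new carbon-hydrogen and oxygen-hydrogen bonds should still be long at that point. Averaged over the two transfers, the geometry should lie closer to the reactants than to the products, so the forecaster judged the transition state early. The forecaster assumed that the fluorinated ring would stabilise negative charge on oxygen only weakly. The forecaster concluded with one figure for the barrier.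

In the calculation, the path has a single stage. For the energies that come next, energies are given in electronic energy at ωB97M-V/def2-TZVP//B3LYP-D3(BJ)/def2-SVP in the gas phase, unless something else is named, and a barrier is counted from the separated molecules. The whole step carries a -26.7 kcal/mol reaction energy in electronic energy between the separate, relaxed molecules of the two sides at ωB97M-V/def2-TZVP//B3LYP-D3(BJ)/def2-SVP in the gas phase. The climb comes out as a barrier of 2.4 kcal/mol in electronic energy above the separated molecules at ωB97M-V/def2-TZVP//B3LYP-D3(BJ)/def2-SVP in the gas phase. The blind forecast of 19.0 kcal/mol for the barrier in electronic energy above the separated molecules at ωB97M-V/def2-TZVP//B3LYP-D3(BJ)/def2-SVP in the gas phase was 16.6 kcal/mol too high.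

What does the saddle point cost each partner? The electronic distortion energy of partner A at B3LYP-D3(BJ)/def2-SVP in the gas phase, 16.2 kcal/mol, and that of partner B, 15.7 kcal/mol, are about the same. Once distorted, the two partners meet with an electronic interaction energy of -35.8 kcal/mol between the two distorted partners at the transition state at B3LYP-D3(BJ)/def2-SVP in the gas phase. In the frontier orbitals, the gap from the HOMO of partner B to the LUMO of partner A at B3LYP-D3(BJ)/def2-SVP, 7.7 eV, is larger than the gap from the HOMO of partner A to the LUMO of partner B at B3LYP-D3(BJ)/def2-SVP, 4.7 eV.

The geometry of the saddle point comes next. On the boron side, the calculation has a B8-H8 distance of 1.23 Å at the reactant end of the path and then a B8-H8 distance of 1.36 Å at the transition state. The forecast of 1.37 Å for B8-H8 was 0.01 Å too long, which counts as a hit. The nitrogen side shows an H4-N4 distance of 1.03 Å at the reactant end of the path and an H4-N4 distance of 1.11 Å at the transition state. The forecast of 1.12 Å for H4-N4 was 0.01 Å too long, which counts as a hit. Of the two bonds that form, the optimised structure has an H8-C1 distance of 1.42 Å beside an H4-O5 distance of 1.44 Å. The product alcohol carries an H8-C1 distance of 1.11 Å at the product end of the path and an H4-O5 distance of 0.97 Å.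

Two further measures enter here, and by bond order is meant the Wiberg bond order in the IAO basis, by charge the IAO charge, at B3LYP-D3(BJ)/def2-SVP. Across the saddle point, partner A has given up 0.31 e of charge at the transition state, and partner B has taken up 0.31 e of charge at the transition state. On the bonds that break, the bond order of H4-N4 at the transition state, 0.65, is larger than that of B8-H8, 0.52. On the bonds that form, the bond order of H4-O5 at the transition state, 0.24, is smaller than that of H8-C1, 0.39. Set against the ends of the path, B8-H8 has covered 45% of the way to its product bond order at the transition state, and H8-C1 has covered 42% of the way to its product bond order. For the hydrogen moving from nitrogen to oxygen, H4-N4 has covered 25% of the way to its product bond order, and H4-O5 has covered 25% of the way to its product bond order. Along the path H4-O5 and H4-N4 change together. On average the four forming and breaking bonds stand at 34% of their change in bond order at the transition state. The blind forecast that the transition state would be early holds: the saddle point is early.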